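What stands between this aryl radical and the ring it can close? The reaction as drawn is `c1(ccc(-c2ccccc2)cc1)/C=C/C(N(c1c(OC)ccc([c:6]1)-c1n[nH]nn1)C[CH:1]=[CH2:3])=O>>c1ccc(cc1)-c1ccc(cc1)/C=C/C(N1C[CH:1][CH2:3][c:6]2c1c(ccc2-c1nn[nH]n1)OC)=O`. The reaction is a six-membered ring closure by an aryl radical on an allyl group. Any number has to wait until the drawing has been read with care. C6 is the radical carbon of the benzene ring. One neighbour of C6 carries the tetrazole ring, and the other carries the nitrogen, which bears the allyl group and an acyl group. The methoxy group sits on the ring carbon next to that nitrogen-bearing carbon. In the allyl group, C1 is the inner alkene carbon and C3 the terminal one.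

What has to change? C3-C6 forms, and C3-C1 turns into a single bond, which leaves the radical on C1 in the product. No bond breaks as drawn. Two things need checking at the transition state: how far apart are C3 and C6, and has C3-C1 stretched at all? The optimised saddle point has C3-C6 at 2.37 Å in the transition state, beside a C3-C1 distance of 1.34 Å in the transition state. For comparison, the two outer structures give C3-C1 of length 1.32 Å at the path's reactant end and C3-C1 measuring 1.49 Å at the end of the path. The new bond comes to C3-C6 measuring 1.51 Å at the product end of the path.

Lengths alone leave the energy open. For the energies, the measure is gas-phase electronic energy, from the starting minimum. Behind both geometries and energies stands OrbMol v2, a neural network potential. How high is the climb to this saddle point? The ring closure faces a 2.5 kcal/mol barrier. And where does the step finish? The calculation arrives at a reaction energy that comes to -39.0 kcal/mol from start to end of the path. The barrier is that of one initial conformer. The potential was fitted to ωB97M-V with def2-TZVPD.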